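Let us begin with what the forecaster could see: the two structures, the bonds that change, the level and the medium. It could see no number from the calculation. We write the step on the board: `[H]/[N:3]=[CH:5]/[N:1](N)[C:4]#N>>N#[C:4][NH:3]/[CH:5]=[N:1]/N`.

On the left, N1 carries an amino group, the cyano group through C4, and C5, and C5 is double-bonded to N3, which bears a hydrogen. On the right, the cyano group stands on N3 and the amino group stays on N1. So N3-C4 forms and N1-C4 breaks, while N1-C5 rises to a double bond and C5-N3 drops to a single bond.

The forecaster pictured C4 bridging N1 and N3 in a ring of four atoms, with both nitrogens still bonded to C5. The lone pair of N3 should be the attacker, in the forecaster's view. A cyano group should be a fairly poor migrating group beside hydrogen or an acyl group, and a four-membered ring should add to the cost. The forecaster argued that the amino nitrogen on N1 should help by weakening N1-C4. From these opposing pulls the forecaster inferred a figure for the barrier. The forecaster reasoned that the product should be the more stable isomer, with the cyano group on a nitrogen conjugated with the imine. A step running downhill should have its saddle point slightly on the reactant side, so the position was expected to be early rather than central. The forecaster assumed the breaking N1-C4 to be a bit shorter there than the forming N3-C4, and it guessed a figure for each.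

Now we turn to the calculation, and we fix our terms: energies are given in electronic energy at M06-2X/def2-TZVP//B3LYP-D3(BJ)/def2-SVP in the gas phase, unless something else is named, and a barrier is counted from the minimum at the reactant end of the path. We start with the shape of the path, where the path has a single stage, and the transition state carries a single imaginary frequency of 450i cm-1. The climb to that point comes out as a 45.5 kcal/mol barrier in electronic energy above the minimum at the reactant end of the path at M06-2X/def2-TZVP//B3LYP-D3(BJ)/def2-SVP in the gas phase. The blind forecast of 38.0 kcal/mol for the barrier in electronic energy above the minimum at the reactant end of the path at M06-2X/def2-TZVP//B3LYP-D3(BJ)/def2-SVP in the gas phase came out 7.5 kcal/mol too low. The step as a whole comes with a -1.3 kcal/mol reaction energy in electronic energy between the minima at the two ends of the path at M06-2X/def2-TZVP//B3LYP-D3(BJ)/def2-SVP in the gas phase.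

What does the ring look like at the top? We take N1-C4, and the start of the path has an N1-C4 distance of 1.35 Å at the reactant end of the path, while the top has an N1-C4 distance of 1.61 Å at the transition state. The forecast of 1.85 Å for N1-C4 came out 0.24 Å too long. For the new bond, the calculation has an N3-C4 distance of 1.34 Å at the product end of the path, and the optimised saddle point has an N3-C4 distance of 1.59 Å at the transition state. The forecast of 1.97 Å for N3-C4 came out 0.38 Å too long. Side by side, N3-C4 at the transition state, 1.59 Å, and N1-C4, 1.61 Å, are about the same.

Next we ask how far each bond has come, with one more convention on the board: by bond order is meant the Wiberg bond order in the IAO basis, by charge the IAO charge, at B3LYP-D3(BJ)/def2-SVP. The two bonds to C4 show a bond order of 0.72 for N3-C4 at the transition state and a bond order of 0.68 for N1-C4. The other two sides of the ring show a bond order of 1.42 for N1-C5 and a bond order of 1.41 for C5-N3. Among the charges, we set -0.46 e on N3 at the reactant end of the path beside -0.34 e on N3 at the transition state. We also set 0.19 e on C4 at the reactant end of the path beside 0.17 e on C4 at the transition state, and -0.07 e on N1 at the reactant end of the path beside -0.10 e on N1 at the transition state.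

The motion across the top is the next thing to look at: N3-C4 makes up 58% of the stretching of the two forming and breaking bonds in the imaginary mode, and N1-C4 makes up 42% of the stretching of the two forming and breaking bonds in the imaginary mode. In the bond orders, N3-C4 has made 61% of its change in bond order at the transition state, and N1-C4 has made 40% of its change in bond order. Across the pair, the two forming and breaking bonds have made 51% of their change in bond order on average, with a synchronicity of 0.80 at the transition state. The blind forecast that the transition state would be early does not hold: the saddle point is central.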